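`C[CH:7](C)[O:4][C@@H:5](C)[O:9]O`

C5 in `C[CH:7](C)[O:4][C@@H:5](C)[O:9]O` carries a methyl group, a hydrogen and two oxygens, O4 and O9, and it is a stereocentre as drawn. O4 links C5 to C7, the carbon of an isopropyl group, and C7 carries two methyl groups and a hydrogen. O9 carries a further oxygen with its hydrogen, which makes the molecule a hydroperoxide with an ether oxygen on the same carbon. The step as drawn is `C[CH:7](C)[O:4][C@@H:5](C)[O:9]O>>C[CH:5]=[O:4].C[CH:7](C)[O:9]O`, and one molecule gives two: acetaldehyde `CC=O` and isopropyl hydroperoxide `CC(C)OO`. A class means here the same pattern of bonds that form, break or change their order, between the same elements; its members are steps of two public data sets, computed anew.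

All the bonds that change lie among the same four atoms: C7, O4, C5 and O9. C7-O4 breaks, and C5-O9 breaks. C7-O9 forms, and the isopropyl group now sits on O9. C5-O4 rises to a double bond, and O4 becomes the carbonyl oxygen of the aldehyde. C5 keeps its methyl group and its hydrogen, and it is a stereocentre no more. At the saddle point the four reacting atoms form a ring of four atoms. The two methyl groups on C7 and the hydrogen on C7 stay in place, as does the hydrogen on C5. The outer oxygen of the hydroperoxide group stays on O9 and keeps its hydrogen.

Both barriers are electronic energies in the gas phase, counted from the minimum at the reactant end of the path, on geometries from B3LYP-D3(BJ)/def2-SVP. This step's barrier reads 73.8 kcal/mol at M06-2X/def2-TZVP and 68.8 kcal/mol at ωB97M-V/def2-TZVP, a move by -5.0 kcal/mol. The 112 steps of its class computed alike show -3.6 kcal/mol in the median for that change, eight of ten between -5.0 kcal/mol and -2.8 kcal/mol: this step lies at the lower edge of that span. The barrier at M06-2X/def2-TZVP with the class's median added came within 1.4 kcal/mol of the barrier at ωB97M-V/def2-TZVP in eight of ten or more of these steps: allow for as much on a next step of the class. This step's own sum, 70.2 kcal/mol, misses its barrier at ωB97M-V/def2-TZVP by 1.4 kcal/mol: within the allowance; without the median added the miss is 5.0 kcal/mol; this step is one of the 112 steps counted.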